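`[Rh+2:3]<-1<-2<-3<-4(<-[n:4]5c(ncc6c5C(OC6(C)C)(C)C)-c5cccc[cH:1]5)([O:2]C(=[O:5])C(C)(C)C)<-[c]5(C)[c-]4(C)[c]3([c]1([c]25C)C)C`

The groups beside the metal come first: N4 lies in a pyrimidine ring fused to a five-membered ring that holds one oxygen and four methyl groups, and the pyrimidine carbon next to N4 carries a phenyl ring whose ortho carbon C1 bears H1. `[Rh+2:3]<-1<-2<-3<-4(<-[n:4]5c(ncc6c5C(OC6(C)C)(C)C)-c5cccc[cH:1]5)([O:2]C(=[O:5])C(C)(C)C)<-[c]5(C)[c-]4(C)[c]3([c]1([c]25C)C)C>>[Rh+2:3]<-1<-2<-3<-4<-5(<-[c]6(C)[c-]1([c]2(C)[c]4(C)[c]63C)C)([c:1]1c(cccc1)-c1[n:4]5c2c(C(C)(OC2(C)C)C)cn1)<-[O:2]=C(C(C)(C)C)[OH:5]` At the start Rh3 bears pentamethylcyclopentadienyl and pivalate. That carboxylate sits on Rh3 through O2 alone, with O5 as its free carbonyl oxygen. The step is a carbon-hydrogen cleavage at rhodium in which a bound carboxylate takes the hydrogen. In the drawing Rh3-C1 and H1-O5 form while C1-H1 breaks. At the finish Rh3, C1, the two carbons joining the aromatic rings and N4 make a five-membered metal ring, and the acid stays on Rh3 through O2. The methylated carbon ring, the fused oxygen ring and the tert-butyl group of the carboxylate stand aside from the bond changes. Behind both geometries and energies stands OrbMol v2 (a neural network potential). The drawing leaves several matters open. Does C1 touch the metal before any bond changes? The drawing leaves it out, but at the start C1 is in contact with Rh3. How far has the metal reached toward C1 by the top? Rh3-C1 goes from 2.64 Å at the outset to 2.22 Å at the top and to 2.03 Å at the finish. Where does H1 stand at that point, between its old partner and its new one? C1-H1 is 1.09 Å at the outset and 1.31 Å at the top, and H1-O5 is 1.34 Å at the top and 0.98 Å at the finish. How does the transfer line up? The angle C1-H1-O5 is 165° at the top. What do the other groups on Rh3 do meanwhile? Rh3-O2 moves from 2.04 Å through 2.10 Å at the top to 2.16 Å, and Rh3-N4 reads 2.17 Å at the top, against 2.20 Å at the outset and 2.15 Å at the finish. The angle O2-Rh3-C1 measures 100° at the top, and the angle N4-Rh3-C1 moves from 76° at the top to 78° at the finish. Does the barrier count the opening of the chelate? Opening the carboxylate chelate comes before this step and is not in the barrier. This is a single step of the cycle, from a complex taken as already formed. The system is a singly charged cation, computed without a counterion. How were the energies obtained? OrbMol v2 imitates ωB97M-V/def2-TZVPD; a small network taught at that level on similar steps corrected the electronic energies. The electronic energies include no zero-point energy, and a hydrogen moves in this step. The zero is the starting minimum, in gas-phase electronic energy. From there the path crosses a barrier of 6.2 kcal/mol. The barrier comes from a single initial conformer. The end lies 10.1 kcal/mol below the start.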